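The forecaster saw the drawn structures, the bonds that change, the level and the medium, and it saw no number from the calculation. The reaction as drawn is `c12c(N)c(sc1cc(c[n:2]2)Oc1cc(OC)ccc1)C(OC)=O.C(=C)[CH2:8][Br:9]>>COC(=O)c1sc2cc(Oc3cc(ccc3)OC)c[n+:2](c2c1N)[CH2:8]C=C.[Br-:9]`. The change drawn is a displacement of halide from an alkyl halide by the ring nitrogen of a pyridine-type heteroarene. The substrate is a six-membered nitrogen ring fused to a thiophene ring. The thiophene ring carries the ester group and the amino group, and the six-membered ring carries an aryloxy substituent. The ring nitrogen is N2. C8 is the methylene carbon of the allyl bromide, bonded to Br9 and to the vinyl group. N2-C8 forms and C8-Br9 breaks, which leaves a cation with its positive charge on N2 and a bromide anion.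

The forecaster pictured N2 attacking C8 from the back as bromide left. The forecaster reasoned that separating the developing charges would be costly in the given medium. The forecaster expected the vinyl group to lower the barrier by helping to delocalise charge, and bromide should be a good leaving group. The forecaster judged the nucleophile a mixed case. The amino group and the fused ring should support the lone pair on N2, while the ester group and the aryloxy substituent should withdraw some of that density. The large ring system should also help to carry the growing positive charge. The forecaster concluded with one value for the barrier from these factors. The forecaster expected a late transition state, with C8-Br9 strongly stretched and N2-C8 longer than in the product. It reasoned that an allylic transition state would be slightly loose, and that both distances should sit toward the long side of the range.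

The neural network potential OrbMol v2 yielded energies and geometries. The measure is gas-phase electronic energy, from the complex of both partners, save where noted. The step has a barrier that comes to 38.8 kcal/mol. The blind guess of 19.0 kcal/mol for the barrier came out 19.8 kcal/mol too low. A single initial conformer lies behind the barrier.

The geometry of the saddle point comes next. The three reacting atoms show an angle N2-C8-Br9 of 169° in the transition state. GFN2-xTB supplied the Wiberg bond orders and the charges. The two changing bonds come to an N2-C8 bond order of 0.38 in the transition state and a C8-Br9 bond order of 0.44.

The lengths complete the picture. The allyl bromide shows C8-Br9 of length 1.96 Å at the reactant end, against C8-Br9 measuring 2.56 Å at the saddle point. The forecast of 2.50 Å for C8-Br9 came out 0.06 Å too short. For the forming bond, the product shows N2-C8 at 1.48 Å at the product end of the path, against N2-C8 measuring 1.92 Å at the transition state. The forecast of 2.05 Å for N2-C8 ended up 0.13 Å too long. The potential was fitted to ωB97M-V with def2-TZVPD.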